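`COC(=O)[C:4](C#N)=[N+:8]=[N-:1].C[C:5](C)=[N:9]CC#N`

C4 carries a methyl ester group and a cyano group and is double-bonded to N8, and N8 is in turn double-bonded to the terminal N1: `COC(=O)[C:4](C#N)=[N+:8]=[N-:1]` is a diazo compound, with a formal positive charge on N8 and a formal negative charge on N1. In `C[C:5](C)=[N:9]CC#N`, C5 carries two methyl groups and is double-bonded to N9, and N9 carries a cyanomethyl group. The two cyano groups thus stand on different molecules: one directly on C4, the other on the methylene carbon attached to N9. The step as a whole is drawn as `COC(=O)[C:4](C#N)=[N+:8]=[N-:1].C[C:5](C)=[N:9]CC#N>>COC(=O)[C@@:4]1(C#N)[N:8]=[N:1][N:9](CC#N)[C:5]1(C)C`. The step drawn here, read from left to right, is a 1,3-dipolar cycloaddition of a diazo compound to an imine. C4-C5 forms between the carbon with the ester and cyano groups and the carbon with the two methyl groups, and N1-N9 forms between the terminal nitrogen of the diazo group and the imine nitrogen. The drawn product holds a ring of five atoms. Read around that ring, the atoms run C4, N8, N1, N9, C5. In the drawing, C4-N8 drops to a single bond and C5-N9 drops to a single bond. N8 and N1 are drawn with a double bond between them in the product, and the formal charges of the diazo group are gone.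

The setting, unless another is named: electronic energy, B3LYP-D3(BJ)/def2-SVP, the gas phase, with a barrier measured from the complex of the two partners. The charges are IAO charges and the bond orders are of Wiberg's kind, in the IAO basis. The atoms to look at on the path are the pair C4 and C5 and the pair N1 and N9: 25% into the stretch of the path in which the bonds change, the electronic energy at B3LYP-D3(BJ)/def2-SVP in the gas phase stands at 26.2 kcal/mol above the complex of the two partners; C4-C5 is 2.41 Å long (bond order 0.15), N1-N9 is 2.12 Å long (0.22). Where does the transition state lie? The transition state is reached at 47% of the stretch of the path in which the bonds change. How high does the path climb at that point? The calculation gives a barrier of 31.8 kcal/mol above the complex of the two partners, in electronic energy at B3LYP-D3(BJ)/def2-SVP in the gas phase; beside it stands a barrier of 34.2 kcal/mol above the complex of the two partners, in electronic energy at ωB97M-V/def2-TZVP//B3LYP-D3(BJ)/def2-SVP in the gas phase. How far have the forming bonds come at the transition state? Early or late is judged here by the bond orders: on average the two forming bonds have come 44% of their way at the transition state (early under 40%, late over 60%), which makes it central; the place on the way, in per cent of the stretch, is a second measure. Which of the two new bonds has come further at that point? C4-C5 and N1-N9 are about equally far along at the transition state. Do C4-C5 and N1-N9 change together or one after the other along the path? Along the path C4-C5 and N1-N9 change together. At what place on the path is each of them half changed? C4-C5 is half changed at 51% of the stretch of the path in which the bonds change, and N1-N9 is half changed at 53% of that stretch. The path has a single stage.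

On the descent the bonds to look at are again C4-C5 and N1-N9: 75% into the stretch of the path in which the bonds change, the electronic energy at B3LYP-D3(BJ)/def2-SVP in the gas phase stands at 20.7 kcal/mol above the complex of the two partners; C4-C5 is 1.82 Å long (bond order 0.76), N1-N9 is 1.63 Å long (0.85). At 75% of that stretch the path is not yet at its end: the energy there lies 22.4 kcal/mol above the minimum at the product end of the path. The step comes out with a reaction energy of -1.7 kcal/mol between the minima at the two ends of the path, in electronic energy at B3LYP-D3(BJ)/def2-SVP in the gas phase.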